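Let us begin where the forecaster began: it could see the drawing of the step, with the bonds that change marked on it, and it could see no number of the calculation, neither an energy nor a distance. We put the same drawing on the board: `O=[S:8]1(=O)[CH2:3][CH:2]=[CH:10][C:5](C2CCC2)=[CH:4][CH2:9]1>>O=[S:8]=O.C1CC(/[C:5](=[CH:10]/[CH:2]=[CH2:3])[CH:4]=[CH2:9])C1`.

As drawn, from left to right, this step is a cheletropic loss of sulfur dioxide from a 2,7-dihydrothiepine 1,1-dioxide to a hexa-1,3,5-triene whose middle double bond is cis along the chain.

Let us read the ring off the board, slowly. We walk round it: S8, C3, C2, C10, C5, C4, C9, and back to S8. That is seven ring atoms. S8 carries the two oxygens, and C3 and C9 are the two methylene carbons bonded to it. C2-C10 and C5-C4 are the double bonds of the ring, and the cyclobutyl group stands on C5. Two bonds break, C3-S8 and C9-S8. C3-C2, C10-C5 and C4-C9 rise to double bonds, and C2-C10 and C5-C4 drop to single bonds.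

With only this much on the board, what would one say about the saddle point? The forecaster reasoned that the ring would simply loosen, with two bonds breaking and none forming. It thought the cyclobutyl group could favour neither C3 nor C9, since the group stood on an interior carbon of the developing triene and on no carbon bonded to sulfur. The forecaster expected a nearly synchronous loss of sulfur dioxide. C9-S8 should stretch a touch beyond C3-S8, because C9 would lie closer to the alkyl-bearing part of the diene and should support incipient charge a little better. The forecaster concluded that a step of pure bond breaking would reach its saddle point roughly midway, and that the geometry would be central. As for the height, it thought the well-conjugated triene should let this ring give up sulfur dioxide readily, and that the cyclobutyl group should hardly touch the barrier.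

Now we turn to the calculation, and to the saddle point itself, which it locates with a single imaginary frequency of 256i cm-1. The path runs in one stage. The ring holds C3-S8 at 1.85 Å at the reactant end of the path and C9-S8 at 1.85 Å. Moving along the path, the calculation places C3-S8 at 2.24 Å at the transition state; the forecast of 2.35 Å for C3-S8 is 0.11 Å longer than the calculated value and counts as a hit. The other breaking bond stands as C9-S8 at 2.51 Å; the forecast of 2.42 Å for C9-S8 is 0.09 Å shorter than the calculated value and counts as a hit.

How is the motion at the saddle point shared out? C3-S8 makes up 62% of the stretching of the two breaking bonds in the imaginary mode, and C9-S8 makes up 38% of the stretching of the two breaking bonds in the imaginary mode.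

Lengths are one measure of progress, and we want a second. By bond order is meant the Wiberg bond order in the IAO basis, by charge the IAO charge, at B3LYP-D3(BJ)/def2-SVP. The bond order of C3-S8 at the transition state, 0.34, is larger than that of C9-S8, 0.20. C3-S8 has made 55% of its change in bond order at the transition state, and C9-S8 has made 73% of its change in bond order. At the transition state, C3-S8 is less advanced than C9-S8. Around the carbon chain the calculation has C3-C2 with a bond order of 1.44 at the transition state, C10-C5 with a bond order of 1.46 and C4-C9 with a bond order of 1.59. The two bonds drawn double in the ring stand as C2-C10 with a bond order of 1.37 and C5-C4 with a bond order of 1.27. The two breaking bonds have made 64% of their change in bond order on average, and the path shows a synchronicity of 0.86 at the transition state. As to where the saddle point stands on the path, the blind forecast that the transition state would be central does not hold: the saddle point is late.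

The charges give one more view of the same structure. On the board we put S8 with a charge of 1.91 e at the reactant end of the path beside S8 with a charge of 1.47 e at the transition state. Next to that go C3 with a charge of -0.44 e at the reactant end of the path beside C3 with a charge of -0.35 e at the transition state, and then C9 with a charge of -0.44 e at the reactant end of the path beside C9 with a charge of -0.30 e at the transition state.

That leaves the energies. Unless something else is named, an energy here is an enthalpy at ωB97M-V/def2-TZVP on geometries from B3LYP-D3(BJ)/def2-SVP in the gas phase, and a barrier is counted from the minimum at the reactant end of the path. The step from ring to triene and sulfur dioxide carries a reaction energy of 20.0 kcal/mol in enthalpy between the minima at the two ends of the path at ωB97M-V/def2-TZVP//B3LYP-D3(BJ)/def2-SVP in the gas phase. The barrier itself comes out as a barrier of 36.5 kcal/mol in enthalpy above the minimum at the reactant end of the path at ωB97M-V/def2-TZVP//B3LYP-D3(BJ)/def2-SVP in the gas phase. The blind forecast of 31.0 kcal/mol for the barrier in enthalpy above the minimum at the reactant end of the path at ωB97M-V/def2-TZVP//B3LYP-D3(BJ)/def2-SVP in the gas phase lies 5.5 kcal/mol under the calculated value.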